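Question: how high is the barrier of the step `C[C:8](CC1CCCC1)=[O+:9][BH3-:6]>>C[C@@H:8](CC1CCCC1)[O:9][BH2:6]`, how long are its two changing bonds at the transition state, and where on the path does that transition state lie?

The forecaster could see the structures, the bonds that change, the level and the medium; it could see no number of the calculation.

The step drawn here, read from left to right, is a hydride shift from boron to carbon in the Lewis adduct of a borane and a carbonyl compound.

In the structure on the left, boron B6 is bound to the oxygen O9 and carries H6 and two further hydrogens, with a formal negative charge on B6 and a formal positive charge on O9. O9 is joined to C8 by a double bond, and C8 bears a methyl group and a cyclopentylmethyl group. Reading across to the right, H6-C8 forms, B6-H6 breaks, and C8-O9 drops to a single bond. B6 stays bound to O9, C8 keeps both alkyl groups, and both formal charges are gone.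

The forecaster reasoned toward three things from these structures: a barrier, two bond lengths and the position of the transition state. The forecaster reasoned that the formal positive charge on O9 would make C8 strongly electrophilic. It reasoned that H6 would start out close to that carbon. The forecaster judged that the methyl and cyclopentylmethyl groups would matter little for a hydrogen moving through a tight geometry. The forecaster assumed that the cyclopentyl ring would stay a remote spectator. The forecaster thought that the tight geometry would decide the height of the barrier, and that electronics would count for less.

The forecaster argued that the step would trade a weak boron-hydrogen bond and a charge-separated complex for a strong carbon-hydrogen bond and a neutral boron on oxygen. Such a trade should release a good deal of energy. A step of that kind should have its transition state toward the reactant side. B6-H6 should then be only moderately stretched, and H6-C8 should still be long. The forecaster concluded that the transition state would be early, with H6 still closer to B6 than to C8.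

The energy comes first. Unless something else is named, an energy here is an electronic energy at ωB97M-V/def2-TZVP on geometries from B3LYP-D3(BJ)/def2-SVP in the gas phase, and a barrier is counted from the minimum at the reactant end of the path. The step has to pass a barrier in electronic energy above the minimum at the reactant end of the path at ωB97M-V/def2-TZVP//B3LYP-D3(BJ)/def2-SVP in the gas phase that comes to 13.7 kcal/mol. The blind forecast of 13.0 kcal/mol for the barrier in electronic energy above the minimum at the reactant end of the path at ωB97M-V/def2-TZVP//B3LYP-D3(BJ)/def2-SVP in the gas phase lies 0.7 kcal/mol under the calculated value and counts as a hit. The step as a whole carries a -32.2 kcal/mol reaction energy in electronic energy between the minima at the two ends of the path at ωB97M-V/def2-TZVP//B3LYP-D3(BJ)/def2-SVP in the gas phase.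

Next comes the geometry of the transition state. For the bond that forms, the optimised structure has an H6-C8 distance of 2.16 Å at the transition state. The forecast of 1.50 Å for H6-C8 is 0.66 Å shorter than the calculated value. The finished bond stands at an H6-C8 distance of 1.10 Å at the product end of the path. For the bond that breaks, the calculation has a B6-H6 distance of 1.23 Å at the reactant end of the path and a B6-H6 distance of 1.23 Å at the transition state. The forecast of 1.35 Å for B6-H6 is 0.12 Å longer than the calculated value.

The last question is where the transition state lies on the path. By bond order is meant the Wiberg bond order in the IAO basis, by charge the IAO charge, at B3LYP-D3(BJ)/def2-SVP. The calculation sets B6 with a charge of -0.27 e at the reactant end of the path beside B6 with a charge of -0.20 e at the transition state. The carbon that receives the hydrogen goes with C8 with a charge of 0.41 e at the reactant end of the path and C8 with a charge of 0.47 e at the transition state. The migrating hydrogen itself has H6 with a charge of -0.04 e at the reactant end of the path and H6 with a charge of -0.03 e at the transition state.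

The bonds that form and break stand at a bond order of 0.04 for H6-C8 and a bond order of 0.91 for B6-H6. The two bonds to O9 come in at a bond order of 1.50 for C8-O9 and a bond order of 0.51 for B6-O9. Along the path the bonds change in one stage. H6-C8 has covered 2% of the way to its product bond order at the transition state, and B6-H6 has covered 5% of the way to its product bond order. At the transition state, B6-H6 and H6-C8 are about equally far along. The two forming and breaking bonds have made 4% of their change in bond order on average at the transition state. As to the position of the transition state on the path, the blind forecast that the transition state would be early holds: this is an early transition state.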